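What the forecaster could see was a pair of drawings and a list of bonds; what it could not see was any energy, any length or any bond order from the calculation. The reactant is `CC(N)(O)/C(O)=C(\N)O`, and with labels on the reacting atoms the step is `N/C(O)=C(/O)[C:8](N)([OH:7])[CH3:1]>>N/C(O)=C(/O)[C:8](N)=[O:7].[CH4:1]`. C8 bears four substituents: an amino group, the hydroxyl group made of O7 and H7, the methyl carbon C1, and a vinyl carbon that itself carries a hydroxyl group. On the product side stand `N[C:8](=[O:7])/C(O)=C(\N)O` and methane. Reading the two sides against each other, C1-H7 forms, O7-H7 breaks and C8-C1 breaks, and the carbon-oxygen link at C8 is drawn single in the reactant and double in the product. The reacting atoms C1, H7, O7 and C8 close a ring of four atoms at the saddle point.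

The forecaster reasoned that a hydrogen passing from oxygen to carbon across such a tight four-centre arrangement would be costly. It reasoned further that the methyl carbon would offer nothing to steady the character developing on it, so the barrier should stand above that of a six-centre shift. Against this, the forecaster argued that the amino group on C8 would support the emerging carbonyl group, and that the heteroatoms and the vinyl group gathered on C8 would weaken the link to the methyl group. The forecaster thought that the conjugated enediol would steady the acyl unit as well. These effects were expected to make the step release energy and to pull the barrier down, but the forecaster judged that the four-centre constraint would still decide the height. For the geometry, the forecaster pictured a hydrogen caught in mid-transfer, with its old bond to oxygen stretched and its new bond to carbon still long, since it thought that bonds from carbon to hydrogen would form after the bond from oxygen to hydrogen loosens. On the position of the saddle point, the forecaster reasoned that the energy released should move it toward the reactant, whereas the poor acceptor should move it toward the product.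

The optimised geometries come next. For the hydrogen's old bond the calculation has O7-H7 at 0.97 Å at the reactant end of the path, and at the saddle point O7-H7 at 1.10 Å at the transition state. The forecast of 1.25 Å for O7-H7 is 0.15 Å longer than the calculated value and counts as a hit. The new bond to the methyl carbon appears as C1-H7 at 1.64 Å, on its way to C1-H7 at 1.10 Å at the product end of the path. On this distance, the blind forecast of 1.45 Å for C1-H7 at the transition state is 0.19 Å shorter than the calculated value. The carbon-carbon bond that is given up goes from C8-C1 at 1.53 Å at the reactant end of the path to C8-C1 at 2.37 Å at the transition state.

How far each bond has come is a matter of bond orders, and here by bond order is meant the Wiberg bond order in the IAO basis, by charge the IAO charge, at B3LYP-D3(BJ)/def2-SVP. In these terms C8-C1 has made 75% of its change in bond order at the transition state, while O7-H7 has made 39% of its change in bond order and C1-H7 has made 26% of its change in bond order. The computed path adds that C8-C1 is further along than O7-H7 at the transition state, and that at the transition state, C1-H7 is less advanced than C8-C1. The methyl carbon carries a charge of -0.39 e on C1 at the reactant end of the path and a charge of -0.74 e on C1 at the transition state. Over the whole set, the three forming and breaking bonds have made 47% of their change in bond order on average, with a synchronicity of 0.70 at the transition state. As to where the saddle point lies, the blind forecast that the transition state would be central holds: the saddle point is central.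

There remains the energy, for which a convention is needed: barriers are counted from the minimum at the reactant end of the path; unless something else is named they are given in electronic energy, in the gas phase, at ωB97M-V/def2-TZVP//B3LYP-D3(BJ)/def2-SVP. Between its end points the step has a reaction energy of -15.6 kcal/mol in electronic energy between the minima at the two ends of the path at ωB97M-V/def2-TZVP//B3LYP-D3(BJ)/def2-SVP in the gas phase. Across the three functionals, the barrier in electronic energy above the minimum at the reactant end of the path in the gas phase, always with the saddle point and the minima on both sides as optimised at B3LYP-D3(BJ)/def2-SVP, comes to 60.9 kcal/mol at B3LYP-D3(BJ)/def2-SVP, 69.5 kcal/mol at M06-2X/def2-TZVP and 68.4 kcal/mol at ωB97M-V/def2-TZVP. Regarding the height, the blind forecast of 67.0 kcal/mol for the barrier in electronic energy above the minimum at the reactant end of the path at ωB97M-V/def2-TZVP//B3LYP-D3(BJ)/def2-SVP in the gas phase lies 1.4 kcal/mol under the calculated value and counts as a hit.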